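`C[C:7](Br)=[CH2:2].FC(F)(F)[C:6](=[O:8])[O:1][OH:10]>>C[C@@:7]1(Br)[CH2:2][O:10]1.FC(F)(F)[C:6]([OH:8])=[O:1]`

`C[C:7](C)=[CH2:2].FC(F)(F)[C:6](=[O:8])[O:1][OH:10]>>C[C:7]1(C)[CH2:2][O:10]1.FC(F)(F)[C:6]([OH:8])=[O:1]`

Taken from left to right as drawn, each of the two reactions is an epoxidation of an alkene by a peracid (the Prilezhaev reaction).

One group changes between the two drawings: C7 carries a bromine atom in the bromo member and a methyl group in its place in the methyl member. The left-hand side of each reaction holds two molecules. One is an alkene, whose double bond joins the methylene end C2 to C7. The other is the peracid, in which C6 carries a doubly bonded O8 and a singly bonded O1, and O1 is joined to O10, which bears H10. The right-hand side of each reaction holds an epoxide, a three-membered ring, and a carboxylic acid. In both reactions the right-hand side has three bonds that the left-hand side lacks: C2-O10 and C7-O10, which close the ring on O10, and H10-O8 in the acid. O10-H10 and O10-O1 are gone. C2-C7 drops to a single bond, C6-O8 drops to a single bond, and O1-C6 rises to a double bond. The changed group sits directly on C7 on both sides, an atom whose bonds change: an alkene carbon on the left, a ring carbon on the right. C2 stands next to that atom. C6, O1, O8 and H10 lie further off, in the other molecule.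

Which member has the lower, that is the more negative, reaction energy is said only for differences above 1.0 kcal/mol; the same structures, those optimised at B3LYP-D3(BJ)/def2-SVP, are used at both levels; for both members the reaction energy is taken between the separate, relaxed molecules of the two sides, right-hand side less left-hand side; neither the kind of energy nor the medium changes: each number is an electronic reaction energy in the gas phase.

At B3LYP-D3(BJ)/def2-SVP, -51.9 kcal/mol is computed as the reaction energy of the bromo member, -52.6 kcal/mol as that of the methyl member; neither is named as the lower, since 0.7 kcal/mol is too close to call.

The bromo member's reaction energy at ωB97M-V/def2-TZVP amounts to -53.3 kcal/mol, the methyl member's to -54.4 kcal/mol; the two differ by 1.1 kcal/mol, with the methyl member the lower.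

The difference, the methyl member's reaction energy less the bromo member's, is itself a reaction energy: that of a formal exchange, the methyl member's reaction run forwards and the bromo member's run backwards.

As the level changes, the bromo member's reaction energy shifts by -1.4 kcal/mol, the methyl member's by -1.8 kcal/mol; the difference between the two changes by 0.4 kcal/mol, from -0.7 kcal/mol to -1.1 kcal/mol.

From 492 reactions of this class 756 pairs were formed and counted: the median shift of a reaction energy is 1.8 kcal/mol in size, the median change of a difference 0.2 kcal/mol; eight in ten differences change by 0.5 kcal/mol or less; a lower member is named at B3LYP-D3(BJ)/def2-SVP in 418 pairs; at ωB97M-V/def2-TZVP that member stays lower in 390, gives way in none, and the call is too close in 28; this pair is one of the pairs counted for the class.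

If a pair is a new one of this class, estimate the difference at ωB97M-V/def2-TZVP by the one at B3LYP-D3(BJ)/def2-SVP; eight times out of ten the two lie within 0.5 kcal/mol; of the 418 ranked pairs the ranking survives in 390; a difference changes by 0.2 kcal/mol in the median, a reaction energy on its own shifts by 1.8 kcal/mol: at least twice as much; the counts compare one setting with the other and give no verdict on either level.

In this pair the difference changes by 0.4 kcal/mol, within the rule's 0.5 kcal/mol; and a ranking is possible at ωB97M-V/def2-TZVP (the methyl member lower) but not at B3LYP-D3(BJ)/def2-SVP.

How often such an estimate holds was counted on some computed cases of the class; for further cases it may hold less often.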